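`C[C@@H]1[C@@H](C)[C@H:6]2[CH:1]=[N:2][C@:8]1(C)[N:5]=[N:7]2>>C[C@@H]1[C@@H](C)[CH:6]=[CH:1][N:2]=[C:8]1C.[N:7]#[N:5]`

`CS[C@H]1[C@H](C)[C@@:8]2(C)[N:2]=[CH:1][C@@H:6]1[N:7]=[N:5]2>>CS[C@H]1[C@H](C)[C:8](C)=[N:2][CH:1]=[CH:6]1.[N:7]#[N:5]`

Each of the two reactions drawn here, read from left to right, is a retro-Diels-Alder loss of dinitrogen from the bridged adduct of an azine and an alkene or allene.

Shared by the methyl member and the methylthio member is a bicyclic reactant with two bridgehead carbons, C6 and C8, joined by three bridges of two atoms each. One bridge is C1 and N2, linked by a double bond, with C1 on C6 and N2 on C8. The second is N5 and N7, also linked by a double bond, with N7 on C6 and N5 on C8. The third consists of two unlabelled ring carbons, each bearing a substituent. C8 carries a methyl group and C6 a hydrogen. In both members C8-N5 and N7-C6 break, and no bond forms. N5-N7 becomes a triple bond, C6-C1 rises to a double bond, C8-N2 rises to a double bond, and C1-N2 drops to a single bond. The ring carbon bonded to C8 bears a methyl group in both members. The one group changed stands on the ring carbon bonded to C6: a methyl group in the methyl member, a methylthio group, attached through sulfur, in the methylthio member. This carbon keeps its bonds and lies next to C6, an atom that loses a bond. The products are dinitrogen and a six-membered ring with one nitrogen atom and two double bonds.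

No lower barrier is named where the two lie within 1.0 kcal/mol; a barrier means, for both members, the height above the reactant at its lowest located minimum; electronic energy and the level B3LYP-D3(BJ)/def2-SVP apply to every barrier here; no structure is optimised anew in the solvent model: the geometries are the gas-phase ones. For the methyl member the barrier in the gas phase is 7.2 kcal/mol, for the methylthio member it is 5.9 kcal/mol; the gap is 1.3 kcal/mol, and the lower barrier is the methylthio member's. In a conductor-like polarizable continuum model of toluene, the methyl member has a barrier of 8.2 kcal/mol and the methylthio member one of 7.0 kcal/mol; the methylthio member's is the lower by 1.2 kcal/mol. From the gas phase to the conductor-like model of toluene the methyl member's barrier moves by +1.0 kcal/mol and the methylthio member's by +1.1 kcal/mol; the gap between the two, counted as the methylthio member's barrier less the methyl member's, changes from -1.3 kcal/mol to -1.2 kcal/mol, by 0.1 kcal/mol. With 416 pairs of 385 reactions of this class counted, the sizes of the moves have these medians: 1.0 kcal/mol for a barrier, 0.1 kcal/mol for a gap; for eight of ten gaps the move is 0.2 kcal/mol or less; of the 71 pairs with a called gap in the gas phase the order is the same in the conductor-like model of toluene for 58, the other way round for none and too close to call for 13; this pair is among those counted. With a further pair of the class in view, the gap in the gas phase carries over to the conductor-like model of toluene as it is, within 0.2 kcal/mol in eight cases of ten; a barrier by itself moves by 1.0 kcal/mol in the median, at least twice as far as a gap (0.1 kcal/mol); these numbers are on the change of medium alone, not on how true the continuum model is. The gap of this pair moves by 0.1 kcal/mol, which lies within the 0.2 kcal/mol that covers eight cases of ten; the order of the two holds, with the methylthio member the lower in the gas phase as in the conductor-like model of toluene.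

How often such an estimate holds was counted on some computed cases of the class; for further cases it may hold less often.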